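`C[CH:6]=[C:5]=O.C1COC([CH:1]=[O:3])O1>>C[C@H:6]1[C:5](=O)[O:3][C@@H:1]1C1OCCO1`

`C[CH:6]=[C:5]=O.Fc1cc(F)cc([CH:1]=[O:3])c1>>C[C@H:6]1[C:5](=O)[O:3][C@@H:1]1c1cc(F)cc(F)c1`

The pair shown is made of two reactions of a single class: from left to right as drawn, a [2+2] cycloaddition of a ketene with a carbonyl compound to a beta-lactone each time.

Same in both: the ketene on the left-hand side, `C[CH:6]=[C:5]=O`, with C5 as the carbon carrying oxygen and C6 as the carbon carrying the methyl group. Its partner on the left-hand side is an aldehyde each time, with C1 double-bonded to O3. The right-hand side is one molecule each time, a beta-lactone with a four-membered ring. That ring runs C6, C5, O3, C1 and back to C6. Two new bonds appear on the right-hand side: C6-C1 forms and C5-O3 forms. C6-C5 drops to a single bond, and C1-O3 drops to a single bond. The changed group sits directly on C1, on both sides of each reaction. In the 1,3-dioxolan-2-yl member the group is a saturated five-membered ring with two oxygen atoms. Its bond to C1 comes from the ring carbon between those oxygens, which stand two bonds away from C1. In the 3,5-difluorophenyl member the group is a benzene ring bonded to C1 through one ring carbon. Its two fluorine atoms stand on ring carbons not bonded to that one.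

One definition serves both members: right-hand side less left-hand side, taken between the separate, relaxed molecules of the two sides; the same structures, optimised at B3LYP-D3(BJ)/def2-SVP, are used for both kinds of energy, and the harmonic frequencies come from that level; reaction energies are ranked with their signs, the more negative being the lower, and not ranked at 1.0 kcal/mol or less apart; the four reaction energies are computed at B3LYP-D3(BJ)/def2-SVP for the gas phase; free energy is meant at 298.15 K, with each molecule as an ideal gas at 1 atm; two molecules end as one in both reactions: translation and rotation are given up for vibration, a loss of entropy that the free energy counts and the electronic energy does not. In electronic energy, -40.3 kcal/mol is computed as the reaction energy of the 1,3-dioxolan-2-yl member, -30.4 kcal/mol as that of the 3,5-difluorophenyl member, so that the 1,3-dioxolan-2-yl member lies 9.9 kcal/mol lower. For the reaction energy in free energy the calculation returns -21.8 kcal/mol for the 1,3-dioxolan-2-yl member and -13.3 kcal/mol for the 3,5-difluorophenyl member; the 1,3-dioxolan-2-yl member's reaction energy is the lower of the two, by 8.5 kcal/mol. Subtracting the 1,3-dioxolan-2-yl member's reaction energy from the 3,5-difluorophenyl member's gives the energy of a formal exchange: the 3,5-difluorophenyl member's reaction forwards, the 1,3-dioxolan-2-yl member's backwards. From electronic energy to free energy, +18.5 kcal/mol is the shift of the 1,3-dioxolan-2-yl member's reaction energy and +17.1 kcal/mol that of the 3,5-difluorophenyl member's; the difference between the two changes by 1.4 kcal/mol, from +9.9 kcal/mol to +8.5 kcal/mol. In this class, where 461 pairs of 357 reactions are counted, a reaction energy shifts by 18.1 kcal/mol in the median, a difference by 0.3 kcal/mol (sizes only); eight in ten differences change by 0.7 kcal/mol at most; 393 pairs can be ranked in electronic energy, and in free energy the ranking is unchanged in 378, reversed in none and lost, as too close, in 15; this pair was itself counted. For a pair of the class that was not counted, carry the difference in electronic energy over unchanged; eight times out of ten the difference in free energy lies within 0.7 kcal/mol of that; the ranking is kept in 378 of 393 ranked pairs; single reaction energies are shifted at least twice as much, 18.1 kcal/mol against 0.3 kcal/mol in the median; agreement between the two settings is counted; the accuracy of the harmonic treatment is a separate matter. This pair's own difference changes by 1.4 kcal/mol between the two settings, outside the rule's 0.7 kcal/mol; the ranking is the same both times: the 1,3-dioxolan-2-yl member lies lower in electronic energy and in free energy.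

How often such an estimate holds was counted on some computed cases of the class; for further cases it may hold less often.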